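What sits on the reacting atoms? In `C[C:2](C)=[C:7]=O` two methyl groups stand on C2, and C7 carries the oxygen. In `[CH:8]#[C:3]c1cccs1` the thienyl group stands on C3, and C8 carries a hydrogen. The change as drawn is `C[C:2](C)=[C:7]=O.c1csc([C:3]#[CH:8])c1>>C[C:2]1(C)[C:7](=O)[C:3](c2cccs2)=[CH:8]1`. As drawn, from left to right, this step is a [2+2] cycloaddition of a ketene with an alkyne to a cyclobutenone. C2-C8 and C7-C3 are the two new bonds. C2-C7 drops to a single bond, and C3-C8 is drawn triple on the left and double on the right.

What would one expect from these groups alone? The forecaster pictured one concerted event with the C7-C3 bond developing ahead of C2-C8. The forecaster reasoned that the two methyl groups would slow the attack of the alkyne. It thought the thienyl group would best stabilise positive charge on C3. The forecaster reasoned that charge would instead sit on C8 on this path, with no help from the ring. It concluded that this orientation would lift the barrier. For the overall change, the forecaster reasoned that two new ring bonds should pay for the two pi bonds given up. It expected the cost of the four-membered ring to stand against this gain, with the step still clearly downhill.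

Before any number can be judged, the terms need fixing: unless something else is named, an energy here is an electronic energy at ωB97M-V/def2-TZVP on geometries from B3LYP-D3(BJ)/def2-SVP in the gas phase, and a barrier is counted from the separated molecules. How high, then, is the climb? The calculation gives a barrier of 29.1 kcal/mol in electronic energy above the separated molecules at ωB97M-V/def2-TZVP//B3LYP-D3(BJ)/def2-SVP in the gas phase. The blind forecast of 31.0 kcal/mol for the barrier in electronic energy above the separated molecules at ωB97M-V/def2-TZVP//B3LYP-D3(BJ)/def2-SVP in the gas phase lies 1.9 kcal/mol over the calculated value and counts as a hit.

A barrier is a difference, though, and every difference needs a zero. A second starting point gives the step a barrier of 34.1 kcal/mol in electronic energy above the complex of the two partners at ωB97M-V/def2-TZVP//B3LYP-D3(BJ)/def2-SVP in the gas phase. How far apart do the two zeros lie? Counted from the complex of the two partners the barrier in electronic energy at B3LYP-D3(BJ)/def2-SVP in the gas phase is 6.9 kcal/mol higher than counted from the separated molecules. The depth of the complex is no sharp number here: in a double-zeta basis close partners borrow each other's basis functions, and that lowers both the complex and the transition state by a few kcal/mol against the separated molecules.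

And how firm is any one figure when the method changes? Keeping the structures of the saddle point and of the minima on both sides as B3LYP-D3(BJ)/def2-SVP gave them, the barrier in electronic energy above the separated molecules in the gas phase is 22.9 kcal/mol at B3LYP-D3(BJ)/def2-SVP, 25.8 kcal/mol at B3LYP-D3(BJ)/def2-TZVP, 30.1 kcal/mol at M06-2X/def2-TZVP, 22.0 kcal/mol at PBE0-D3(BJ)/def2-TZVP and 29.1 kcal/mol at ωB97M-V/def2-TZVP. Each of these can be compared with the level that made the geometries. Start with the same functional: set against B3LYP-D3(BJ)/def2-SVP, B3LYP-D3(BJ)/def2-TZVP//B3LYP-D3(BJ)/def2-SVP raises the barrier, counted from the separated molecules, by 2.9 kcal/mol, both in electronic energy in the gas phase. Two further functionals remain. For the first of them, set against B3LYP-D3(BJ)/def2-SVP, M06-2X/def2-TZVP//B3LYP-D3(BJ)/def2-SVP raises the barrier, counted from the separated molecules, by 7.2 kcal/mol, both in electronic energy in the gas phase. For the second, set against B3LYP-D3(BJ)/def2-SVP, PBE0-D3(BJ)/def2-TZVP//B3LYP-D3(BJ)/def2-SVP moves the barrier, counted from the separated molecules, by 0.9 kcal/mol, which counts as about the same, both in electronic energy in the gas phase.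

Where does the step lead? The path has a reaction energy in electronic energy between the minima at the two ends of the path at ωB97M-V/def2-TZVP//B3LYP-D3(BJ)/def2-SVP in the gas phase that comes to -40.4 kcal/mol. It also has a reaction energy in electronic energy between the minima at the two ends of the path at B3LYP-D3(BJ)/def2-SVP in the gas phase that comes to -40.8 kcal/mol. The two sides show a reaction energy in electronic energy between the separate, relaxed molecules of the two sides at ωB97M-V/def2-TZVP//B3LYP-D3(BJ)/def2-SVP in the gas phase that comes to -45.5 kcal/mol. The blind forecast of -36.0 kcal/mol for the reaction energy in electronic energy between the separate, relaxed molecules of the two sides at ωB97M-V/def2-TZVP//B3LYP-D3(BJ)/def2-SVP in the gas phase lies 9.5 kcal/mol over the calculated value.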